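Exam question: along its path, how does the step `C[C@H:8]1[CH2:2][C:7](C2CCC2)=[N:5]1>>C/[CH:8]=[N:5]/[C:7](C1CCC1)=[CH2:2]` proceed, how high is its barrier, and where does its transition state lie?

C2-C8 is the one bond that has to break, and no bond forms between atoms that stand unbonded in the reactant. C2-C7 rises to a double bond. N5-C8 rises to a double bond. C7-N5 drops to a single bond. The step drawn here, read from left to right, is a four-electron ring opening of a 1-azetine.

The reactant holds two four-membered rings, one of them with a nitrogen atom in it and the other of carbon alone. The atoms of the nitrogen ring, in order, are C2, C7, N5 and C8. C8 carries the methyl group and one hydrogen atom, and it is a stereocentre in the reactant and none in the product. C7 carries the cyclobutyl group, and C2 is a methylene carbon on both sides of the arrow. In the product the chain runs from C2 through C7 and N5 to C8, with double bonds at C2-C7 and N5-C8. No bond of the cyclobutyl group or the methyl group changes.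

What is open is the energy along this path, and how C2-C8 stands at points on it. For the energies, what follows is electronic energy at B3LYP-D3(BJ)/def2-SVP in the gas phase wherever nothing else is named, with each barrier counted from the minimum at the reactant end of the path. The bond orders are of Wiberg's kind, in the IAO basis.

The bond to watch is C2-C8. At 5% of the stretch of the path in which the bonds change the electronic energy at B3LYP-D3(BJ)/def2-SVP in the gas phase is 16.6 kcal/mol above the minimum at the reactant end of the path, with C2-C8 at 1.78 Å (bond order 0.92).

How high does the path reach? The calculation gives a barrier in electronic energy above the minimum at the reactant end of the path at B3LYP-D3(BJ)/def2-SVP in the gas phase that comes to 32.6 kcal/mol, and beside it a barrier in electronic energy above the minimum at the reactant end of the path at ωB97M-V/def2-TZVP//B3LYP-D3(BJ)/def2-SVP in the gas phase that comes to 35.4 kcal/mol.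

Where does the transition state lie? The transition state lies at 38% of the stretch of the path in which the bonds change.

How does it stand by the progress of the bonds? Judged by how far the bond changes have come, the transition state is central.

In how many stages does the path run? The path runs in one stage.

At what point of the path has C2-C8 gone through half of its change? C2-C8 reaches half of its change at 42% of the stretch of the path in which the bonds change.

The next place to look at is C2-C8 again. At 49% of the stretch of the path in which the bonds change the electronic energy at B3LYP-D3(BJ)/def2-SVP in the gas phase is 30.4 kcal/mol above the minimum at the reactant end of the path, with C2-C8 at 2.21 Å (bond order 0.40). At 49% of that stretch the path is not yet at its end: the energy there lies 36.9 kcal/mol above the minimum at the product end of the path. The step has a -6.5 kcal/mol reaction energy in electronic energy between the minima at the two ends of the path at B3LYP-D3(BJ)/def2-SVP in the gas phase.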